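`C[n:2]1[n:3][n:9][c:4](-c2ccc(-c3ccc(Cl)cc3)o2)[n:1]1`

The bonds to check in this drawing are C4-N9 and N2-N3: `C[n:2]1[n:3][n:9][c:4](-c2ccc(-c3ccc(Cl)cc3)o2)[n:1]1>>C[N-:2][N+:1]#[C:4]c1ccc(-c2ccc(Cl)cc2)o1.[N:3]#[N:9]`. The step drawn here, read from left to right, is a loss of dinitrogen from a 2-substituted tetrazole to a nitrile imine. Both of those bonds break, and no pair of atoms is bonded on the right that was apart on the left. On the left stands one molecule, with a five-membered ring of four nitrogens and one carbon, read round as N1, N2, N3, N9 and C4. N2 carries a methyl group. C4 carries a furan ring through the furan carbon next to the oxygen, and the other carbon next to that oxygen carries a para-chlorophenyl group. On the right stand two molecules. The small one is dinitrogen, made of N3 and N9 alone, and N3-N9 is drawn there as a triple bond. The large one is an open chain of N2, N1 and C4, with the methyl group on N2 and the furan ring on C4. In that chain C4-N1 is drawn as a triple bond. N1 carries a formal positive charge and N2 a formal negative charge, on neighbouring atoms, while the tetrazole on the left carries no formal charge. N2 has two neighbours on the right, the methyl carbon and N1. C4 also has two neighbours there, N1 and the furan carbon. Electronic energies in the gas phase are used throughout; each reaction energy is taken between the separate, relaxed molecules of the two sides; both levels are run on one set of geometries, from B3LYP-D3(BJ)/def2-SVP. The reaction energy of this step is 22.2 kcal/mol at M06-2X/def2-TZVP, 25.2 kcal/mol at ωB97M-V/def2-TZVP: the reaction energy shifts by +3.0 kcal/mol. Within the class, over 274 counted steps, the shift has its median at +3.6 kcal/mol; +3.0 kcal/mol to +5.4 kcal/mol holds eight of ten; this step is among those counted and lies at the lower end of that span. On a further step of the class, the class's rule gives its reaction energy at ωB97M-V/def2-TZVP as the one at M06-2X/def2-TZVP plus 3.6 kcal/mol, with a margin of 1.8 kcal/mol, that span's farthest reach from its median; such a margin covers the move from one level to the other and says nothing of the error left at the second. On this step: 22.2 kcal/mol plus 3.6 kcal/mol gives 25.8 kcal/mol, where ωB97M-V/def2-TZVP gives 25.2 kcal/mol, 0.6 kcal/mol away, inside the margin.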